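The ethoxycarbonyl member is drawn as `CCOC(=O)/[C:1]([CH:3]=[CH2:11])=[CH:8]/[CH:10]=[CH:6]\[CH3:2]>>CCOC(=O)[C:1](=[CH:3]/[CH3:11])/[CH:8]=[CH:10]\[CH:6]=[CH2:2]`, and the 3-cyanophenyl member as `N#Cc1cccc(/[C:1]([CH:3]=[CH2:11])=[CH:8]/[CH:10]=[CH:6]\[CH3:2])c1>>N#Cc1cccc([C:1](=[CH:3]/[CH3:11])/[CH:8]=[CH:10]\[CH:6]=[CH2:2])c1`. As drawn, from left to right, either reaction is a [1,7]-sigmatropic hydrogen shift.

Both members share one reacting skeleton, a chain of seven carbons running C11, C3, C1, C8, C10, C6, C2. Each reactant is a substituted heptatriene: the double bonds of the chain are C3-C11, C8-C1 and C6-C10, C11 is a terminal methylene, and C2 is the carbon of a methyl group that carries H2. In both reactions the H2-C2 bond breaks and the H2-C11 bond forms. Along the chain, C3-C11, C8-C1 and C6-C10 each drop to a single bond, while C1-C3, C10-C8 and C2-C6 each rise to a double bond.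

The one group that differs stands on C1. In the ethoxycarbonyl member, C1 carries the carbonyl carbon of an ethyl ester. In the 3-cyanophenyl member, C1 carries a benzene ring with a cyano group meta to the point of attachment. C1 itself gains no bond to H2 and loses none: C3 stands between C1 and C11, and C8, C10 and C6 stand between C1 and C2. Each product is an isomer of its reactant, again a substituted heptatriene, in which C11 is the carbon of a methyl group, C2 is a terminal methylene, and the group on C1 is unchanged.

Each structure is the one optimised in the gas phase, and the solvent model is laid on it by a single point; all barriers here are electronic energies from one level, B3LYP-D3(BJ)/def2-SVP; no lower barrier is named where the two lie within 1.0 kcal/mol; a barrier means, for both members, the height above the reactant at its lowest located minimum. For the ethoxycarbonyl member the barrier in the gas phase is 20.7 kcal/mol, for the 3-cyanophenyl member it is 21.7 kcal/mol, a gap of 1.0 kcal/mol: too close to call. In a conductor-like polarizable continuum model of acetonitrile the barrier is 21.1 kcal/mol for the ethoxycarbonyl member and 22.2 kcal/mol for the 3-cyanophenyl member; the gap is 1.1 kcal/mol, and the lower barrier is the ethoxycarbonyl member's. Between the gas phase and the conductor-like model of acetonitrile the two barriers move by +0.4 kcal/mol (the ethoxycarbonyl member) and +0.5 kcal/mol (the 3-cyanophenyl member): the gap (the 3-cyanophenyl member's barrier less the ethoxycarbonyl member's) goes from +1.0 kcal/mol to +1.1 kcal/mol and so moves by 0.1 kcal/mol. With 164 pairs of 66 reactions of this class counted, a single barrier moves by a median of 0.5 kcal/mol, the gap of a pair by a median of 0.1 kcal/mol, signs left aside; eight of ten gaps keep within 0.5 kcal/mol; of the 102 pairs whose gap is called in the gas phase, the order is kept in the conductor-like model of acetonitrile by 95, turned round by none and too close to call for 7; this pair is one of those counted. With a further pair of the class in view, the estimate of the gap in the conductor-like model of acetonitrile is the gap in the gas phase, to within 0.5 kcal/mol in eight cases of ten; the barriers themselves move at least twice as far: 0.5 kcal/mol in the median against 0.1 kcal/mol; these numbers leave aside how near the continuum model comes to the truth. For this pair the gap's move is 0.1 kcal/mol: within the 0.5 kcal/mol of eight in ten; too close to call in the gas phase, the pair's order is called in the conductor-like model of acetonitrile: the ethoxycarbonyl member has the lower barrier.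

How often such an estimate holds was counted on some computed cases of the class; for further cases it may hold less often.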